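The forecaster could see the two structures, the bonds that change, the level of theory and the medium. It could see no length, charge or energy from the calculation.

The reaction as drawn is `CC[N:2]=[N+:1]=[N-:9].CC(=O)OC[C:4]#[C:6]C>>CC[n:2]1[n:1][n:9][c:6](C)[c:4]1COC(C)=O`. As drawn, from left to right, this step is a 1,3-dipolar cycloaddition of an azide to an alkyne. Partner A is `CC[N:2]=[N+:1]=[N-:9]`, which bears N1, N2 and N9, and partner B is `C[C:6]#[C:4]COC(C)=O`, which bears C4 and C6.

What do the structures themselves say? N2 carries the ethyl group, N1 stands in the middle of the chain of three nitrogens, and N9 is its free end. N1 has the formal positive charge and N9 the formal negative one. C4 and C6 are joined by the triple bond. C4 carries the methylene with the ester group on it, and C6 carries a methyl group. Two bonds form, N2-C4 and N9-C6. The product is a ring of five atoms, three nitrogens and two carbons, and the ester group stays outside it.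

How high should the climb be? The forecaster reasoned that neither partner would be strongly polarized. It thought the two carbon substituents on the alkyne would stand in the way of both approaching nitrogens. It expected the pull of the ester-bearing methylene on C4 to be weak and the push of the methyl group on C6 to be weak as well. The forecaster concluded that these groups would lower the barrier above the complex only a little.

Which forming bond should be the shorter at the transition state? The forecaster mistook N9 for the more nucleophilic end of the chain, which in an azide is the substituted nitrogen, here N2. On that premise, it expected C6 to be the better site for N9. It thought the substituent on C4 would pull electron density toward C4 and leave C6 the poorer carbon. The forecaster expected N9-C6 to be the shorter bond and thought N2-C4 would be slightly longer.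

And the transition state as a whole, where on the path should it lie? The forecaster pictured both forming bonds as still longer than the final ring bonds. It thought the alkyne would be bent only modestly. It concluded that the transition state would be central.

What does it cost to bring the partners to the saddle point? Unless the sentence names something else, read every energy as electronic energy with zero-point energy at ωB97M-V/def2-TZVP on geometries from B3LYP-D3(BJ)/def2-SVP in the gas phase and every barrier as measured from the complex of the two partners. A first split of the climb comes from the partners themselves: the 18.9 kcal/mol of electronic energy to distort partner A, the 10.2 kcal/mol of electronic energy to distort partner B and the electronic interaction energy of -16.6 kcal/mol between them add up to the barrier of 12.5 kcal/mol in electronic energy above the separated molecules at B3LYP-D3(BJ)/def2-SVP in the gas phase. From the complex, the calculation arrives at a barrier that comes to 25.4 kcal/mol above the complex of the two partners, in electronic energy with zero-point energy at ωB97M-V/def2-TZVP//B3LYP-D3(BJ)/def2-SVP in the gas phase. The blind forecast of 27.5 kcal/mol for the barrier in electronic energy with zero-point energy above the complex of the two partners at ωB97M-V/def2-TZVP//B3LYP-D3(BJ)/def2-SVP in the gas phase lies 2.1 kcal/mol over the calculated value. Beyond the saddle point lies the product, with a reaction energy of -66.0 kcal/mol between the minima at the two ends of the path, in electronic energy with zero-point energy at ωB97M-V/def2-TZVP//B3LYP-D3(BJ)/def2-SVP in the gas phase.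

Now the two new bonds. The optimised saddle point has N2-C4 at 2.19 Å at the transition state. The forecast of 2.30 Å for N2-C4 is 0.11 Å longer than the calculated value and counts as a hit. The second new bond appears as N9-C6 at 2.17 Å. The forecast of 2.20 Å for N9-C6 is 0.03 Å longer than the calculated value and counts as a hit. In the finished ring the calculation has N2-C4 at 1.37 Å at the product end of the path and N9-C6 at 1.36 Å.

What does the transition state look like as a whole? The path runs in one stage. The charges are IAO charges and the bond orders are of Wiberg's kind, in the IAO basis, at B3LYP-D3(BJ)/def2-SVP. The new bonds appear with N2-C4 with a bond order of 0.27 at the transition state and N9-C6 with a bond order of 0.30. Within the partners stand N1-N9 with a bond order of 2.12 and C4-C6 with a bond order of 2.46. At the transition state, N2-C4 and N9-C6 are about equally far along. The calculation reports a synchronicity of 1.00 at the transition state. On average the two forming bonds stand at 22% of their change in bond order at the transition state. The blind forecast that the transition state would be central does not hold: this is an early transition state.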